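The forecaster could see the drawn structures, the list of bonds that change, the chair shape asked about and the method to be used; no energy, no length and no bond order was available to it. The case is the step `CCC/[CH:6]=[CH:9]/[CH2:5][O:7][CH:2]=[CH2:8]>>CCC[C@@H:6]([CH2:8][CH:2]=[O:7])[CH:9]=[CH2:5]`. As drawn, the reactant `[CH2:8]=[CH:2][O:7][CH2:5]/[CH:9]=[CH:6]/CCC` is an ether whose oxygen O7 carries a vinyl group, C2 and C8, on one side and the methylene carbon C5 on the other. C5 is joined to C9, C9 is doubly bonded to C6, and C6 bears the propyl chain. In the product `[CH2:5]=[CH:9][C@H:6]([CH2:8][CH:2]=[O:7])CCC` the carbon C6 has become a stereocentre bonded to C8, the oxygen O7 belongs to an aldehyde group on C2, and C9 and C5 make up a terminal vinyl group. Read off the two drawings, C8-C6 forms and O7-C5 breaks. C2-O7 rises to a double bond and C5-C9 rises to a double bond, while C8-C2 drops to a single bond and C9-C6 drops to a single bond. The reacting atoms close a ring of six atoms at the transition state, in the chair shape.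

On the barrier, the forecaster reasoned that nothing on the oxygen or on the vinyl end would bring it down. It thought that the propyl group on the carbon being attacked would add a slight cost, and that the same group would give back a little by supporting positive character there. On the geometry, the forecaster expected the substituent to push the saddle point toward a dissociative structure. The forming carbon-carbon distance should therefore exceed the breaking carbon-oxygen distance, in the forecaster's view. On the position, the forecaster judged that both bonds would be roughly midway in their change, and that the saddle point would lie between the two ends of the path even with an energy-releasing step.

Geometry is taken up before energy. For the forming bond, the optimised saddle point has a C8-C6 distance of 2.35 Å at the transition state, to be set beside a C8-C6 distance of 1.54 Å at the product end of the path. The blind forecast of 2.30 Å for C8-C6 at the transition state came out 0.05 Å too short, which counts as a hit. The ether bond starts from an O7-C5 distance of 1.42 Å at the reactant end of the path, and the calculation places an O7-C5 distance of 1.94 Å at the transition state. For this second length, the forecast of 1.92 Å for O7-C5 came out 0.02 Å too short, which counts as a hit.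

How far each bond has come is a question of bond orders, and a definition is needed here: by bond order is meant the Wiberg bond order in the IAO basis, by charge the IAO charge, at B3LYP-D3(BJ)/def2-SVP. The two bonds that form and break show a bond order of 0.31 for C8-C6 at the transition state and a bond order of 0.42 for O7-C5. Expressed as progress, C8-C6 has made 31% of its change in bond order, and O7-C5 has made 55% of its change in bond order. The four bonds around the ring that only change their order have a bond order of 1.40 for C2-O7, a bond order of 1.41 for C5-C9 and a bond order of 1.52 for C8-C2, and the remaining one has a bond order of 1.50 for C9-C6. On average the two forming and breaking bonds stand at 43% of their change in bond order. As to where the saddle point lies along the path, the blind forecast that the transition state would be central holds: this is a central transition state.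

The energies remain, and their convention is stated once: what follows is electronic energy at PBE0-D3(BJ)/def2-SVP on geometries from B3LYP-D3(BJ)/def2-SVP in the gas phase wherever nothing else is named, with each barrier counted from the reactant at its lowest located minimum. Between the two ends, the computed balance is a reaction energy of -14.7 kcal/mol in electronic energy between the separate, relaxed molecules of the two sides at PBE0-D3(BJ)/def2-SVP//B3LYP-D3(BJ)/def2-SVP in the gas phase. The climb to the chair saddle point comes out as a barrier of 31.4 kcal/mol in electronic energy above the reactant at its lowest located minimum at PBE0-D3(BJ)/def2-SVP//B3LYP-D3(BJ)/def2-SVP in the gas phase. The blind forecast of 28.0 kcal/mol for the barrier in electronic energy above the reactant at its lowest located minimum at PBE0-D3(BJ)/def2-SVP//B3LYP-D3(BJ)/def2-SVP in the gas phase came out 3.4 kcal/mol too low.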